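`[CH2:7]=[N+:4]=[N-:2].CS(=O)(=O)[C:6](C)=[CH2:8]>>CS(=O)(=O)[C@:6]1(C)[CH2:7][N:4]=[N:2][CH2:8]1`

`[CH2:7]=[N+:4]=[N-:2].C[C:6]([N+](=O)[O-])=[CH2:8]>>C[C@@:6]1([N+](=O)[O-])[CH2:7][N:4]=[N:2][CH2:8]1`

Each of the two reactions drawn here, read from left to right, is a 1,3-dipolar cycloaddition of a diazo compound to an alkene.

What stays the same in both reactions is the dipole, diazomethane, and the frame of the alkene it meets. In the dipole, C7 is the carbon, N4 the central nitrogen with a formal positive charge, and N2 the terminal nitrogen with a formal negative charge. In each alkene, the C6-C8 double bond joins a methylene end, C8, to C6, which carries a methyl group. Two bonds form in each reaction: C7-C6 forms between the diazo carbon and the substituted alkene carbon, and N2-C8 forms between the terminal nitrogen and the methylene end. No bond is drawn as breaking outright, but C7-N4 drops to a single bond and C6-C8 drops to a single bond. The one group that is changed stands directly on C6, an atom that gains a bond: the methylsulfonyl member has a methylsulfonyl group there, attached through sulfur, and the nitro member has a nitro group, attached through nitrogen. Each product is a pyrazoline, a five-membered ring of C6, C7, N4, N2 and C8, with a double bond between the two nitrogens and with C6 bearing the methyl group and the changed group.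

Both members' barriers are counted from the separated molecules; electronic energy and the gas phase apply to every barrier here; a gap is called only where it is larger than 1.0 kcal/mol; no structure is optimised anew for either level: the geometries are those of B3LYP-D3(BJ)/def2-SVP.

At B3LYP-D3(BJ)/def2-SVP one finds a barrier of 5.2 kcal/mol for the methylsulfonyl member and of 9.6 kcal/mol for the nitro member: the two lie 4.4 kcal/mol apart, and the methylsulfonyl member has the lower barrier.

The methylsulfonyl member comes to a barrier of 10.6 kcal/mol at ωB97M-V/def2-TZVP, the nitro member to one of 13.1 kcal/mol: the two lie 2.5 kcal/mol apart, and the methylsulfonyl member has the lower barrier.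

The barriers move by +5.4 kcal/mol for the methylsulfonyl member and by +3.5 kcal/mol for the nitro member between B3LYP-D3(BJ)/def2-SVP and ωB97M-V/def2-TZVP; the gap, the nitro member's barrier less the methylsulfonyl member's, goes from +4.4 kcal/mol to +2.5 kcal/mol: a move of 1.9 kcal/mol.

With 122 pairs of 139 reactions of this class counted, 3.6 kcal/mol is the median size of a barrier's move and 0.3 kcal/mol that of a gap's; eight of ten gaps move by 0.6 kcal/mol or less; where the gap is called at B3LYP-D3(BJ)/def2-SVP, in 102 pairs, the order holds at ωB97M-V/def2-TZVP in 99, turns in none and is too close to call in 3; the count takes in this pair too.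

Should a further pair of this class come up, take the gap at B3LYP-D3(BJ)/def2-SVP as the estimate of the gap at ωB97M-V/def2-TZVP, usually to within 0.6 kcal/mol; against a gap's 0.3 kcal/mol, a barrier's own median move is 3.6 kcal/mol: twice as much or more; the 0.6 kcal/mol comes from the spread of the gaps' moves and says nothing of the error of either level.

Here the gap moves by 1.9 kcal/mol, which is beyond the allowance of 0.6 kcal/mol; and the order stands: the lower barrier is the methylsulfonyl member's at B3LYP-D3(BJ)/def2-SVP and at ωB97M-V/def2-TZVP.

How often such an estimate holds was counted on some computed cases of the class; for further cases it may hold less often.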